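The starting material is an open-chain enamine acid: a carbon-carbon double bond bearing a methyl group at one end and an amino group at the other, joined to a methyl-bearing carbon that carries the carboxylic acid group. The product is a cyclopropane.

`C/[CH:1]=[C:8](/N)[CH:3](C)[C:5](=O)O>>C[CH:1]1[C:8](N)([C:5](=O)O)[CH:3]1C`

C3-C1 forms, C5-C8 forms and C3-C5 breaks, while C8-C1 drops to a single bond.

Bond by bond, the Wiberg order (IAO basis, at B3LYP-D3(BJ)/def2-SVP) at the reactant end of the path, then at the transition state, then at the product end: C3-C1 0.00, 0.36, 0.97; C5-C8 0.01, 0.61, 0.98; C3-C5 0.94, 0.93, 0.02; C8-C1 1.76, 1.43, 0.92.

C5 is the carbon of the acid group, and C8 is the amino-bearing alkene carbon to which it becomes bonded. For this pair of carbon-carbon bonds the calculation finds that at the transition state C5-C8, which forms, has gone through 62% of its change in bond order, the most among the bonds that form or break, and C3-C5, which breaks, through 2%, the least.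

In the mode that belongs to the single imaginary frequency of 548i cm-1 at the transition state, C3-C1 and C5-C8 have the largest shares of the stretching of the three forming and breaking bonds: 46% and 44%.

Atom by atom, the IAO charge, at B3LYP-D3(BJ)/def2-SVP, in e at the reactant end of the path, the transition state, the product end: C3 -0.15, -0.03, -0.13; C5 0.53, 0.45, 0.51; C8 0.12, 0.08, 0.07; C1 -0.23, -0.09, -0.10.

C3 is the carbon that holds a methyl group and, in the starting material, the acid group. In the computed path, of the three places it is at the transition state that C3 is most positive: by 0.12 e against the reactant end of the path, by 0.10 e against the product end.

C1 is the methyl-bearing end of the alkene, the partner of C3 in the ring closure. According to the calculation, the two largest shifts toward positive charge among the labelled atoms on the way to the transition state are C1's and C3's: 0.14 e and 0.12 e.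

Reactant end of the path, transition state, product end: in that order, the sum of the Wiberg orders of the changing bonds that end at one atom: C3 (C3-C1 and C3-C5): 0.94, 1.29, 0.99, the transition state's the highest of the three; C1 (C3-C1 and C8-C1): 1.76, 1.79, 1.89, the transition state's neither the lowest nor the highest of the three by as much as 0.10.

Lowest at the transition state, by 0.10 or more against both ends, in 84, neither lowest nor highest by that much in 15, highest in 1: that is how the sum of the orders of an atom's changing bonds stands in every 100 labelled carbon and hydrogen atoms, in the steps computed for this set as this one was, that have two or more such bonds and are more positive at the transition state than at either end of the path; C3 is among the 1 with the highest sum at the transition state.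

Moving the acid group across while the cyclopropane closes, through a ring of four reacting atoms, comes with a 76.8 kcal/mol barrier in electronic energy above the minimum at the reactant end of the path at ωB97M-V/def2-TZVP//B3LYP-D3(BJ)/def2-SVP in the gas phase.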